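Which bonds have to be made and broken in `C/[N+:7]([CH2-:2])=[CH:9]/C#N.C[C:3](C=O)=[CH2:4]>>C[N:7]1[CH2:2][CH2:4][C@:3](C)(C=O)[C@@H:9]1C#N`? The labels let you read them straight off. Two bonds form, C9-C3 and C2-C4. The double bond C3-C4 drops to a single bond. No bond breaks outright, and no atom leaves either partner.

What exactly are the two partners? Take the ylide `C/[N+:7]([CH2-:2])=[CH:9]/C#N`. You see N7 drawn with a plus charge, a methyl group and a double bond to C9. Bonded to N7 is C2, a methylene end with a minus charge. C9 carries one hydrogen and the cyano group. That gives you a three-atom unit whose two ends are C2 and C9.

Now the aldehyde `C[C:3](C=O)=[CH2:4]`. Here C3 carries a methyl group, a formyl group and the double bond to C4, and C4 is a terminal methylene.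

Which end meets which? The product `C[N:7]1[CH2:2][CH2:4][C@:3](C)(C=O)[C@@H:9]1C#N` answers that: C2 is joined to C4, and C9 is joined to C3. So the two methylene ends are linked to each other, and so are the two carbons that bear substituents. Walk round the ring and you count five atoms: N7, C2, C4, C3, C9, and back to N7. N7 now has three single bonds, to its methyl group, C2 and C9, and it has no formal charge. C3 has four carbon neighbours, and C9 keeps its hydrogen and its cyano group. Both are stereocentres as drawn. The formyl and cyano groups come through unchanged.

The saddle point for this step has the exo shape, with the formyl group s-trans to the C3-C4 double bond. How high is the barrier?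

No structure was relaxed in a solvent: each number there rests on single points at the gas-phase geometries and is set against the gas phase; energies are electronic, at B3LYP-D3(BJ)/def2-SVP, the barrier counted from the complex of the two partners; 0.5 kcal/mol or less counts as about the same.

The calculation gives a barrier of 8.5 kcal/mol in the gas phase for this step.

Acetonitrile lowers the barrier by 3.5 kcal/mol in the conductor-like model and lowers it by 3.6 kcal/mol in SMD.

Toluene lowers the barrier by 1.7 kcal/mol in the conductor-like model and lowers it by 1.7 kcal/mol in SMD.

Acetonitrile leaves the barrier 1.8 kcal/mol below where toluene leaves it, both in the conductor-like model.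

By charge is meant the IAO charge.

The labelled atoms are C2, N7 and C9 of the ylide and C3 and C4 of the aldehyde; at them C9-C3 and C2-C4 form, and C3-C4 drops to a single bond.

Signs aside, the labelled atoms bear 0.14 e less charge at the transition state than at the reactant end of the path.

Of every 100 steps computed alike whose labelled atoms bear over 0.10 e less charge, signs aside, at the transition state, acetonitrile in the conductor-like model lowers the barrier in 31, leaves it about the same in 36 and raises it in 33: this step is one of the 31 with the lower barrier; in SMD acetonitrile lowers this step's barrier.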